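A: Take `CCC[C:1]1=[CH:2][C@@:9](C)([C:5](=O)OC)[CH:4]=[CH:8]1`. Its ring has five atoms and two drawn double bonds, with one saturated carbon between them. That saturated carbon is C9, and it bears a methyl group and the ester group, attached through the carbonyl carbon C5. The propyl chain sits on C1, which is double-bonded to C2. C4 and C8 form the other double bond, and C2, C4 and C8 each carry a hydrogen.

B: So C9 has two ring neighbours, C2 and C4. Where can the ester group go?

A: To either neighbour, with the methyl group staying on C9. One route is the shift towards the group, drawn as `CCC[C:1]1=[CH:2][C@@:9](C)([C:5](=O)OC)[CH:4]=[CH:8]1>>CCC[C:1]1=[CH:8][CH:4]=[C:9](C)[C@@H:2]1[C:5](=O)OC`. Here C5-C9 breaks and C5-C2 forms. C1-C8 and C9-C4 each rise to a double bond, while C2-C1 and C8-C4 each drop to a single bond. The product, `CCC[C:1]1=[CH:8][CH:4]=[C:9](C)[C@@H:2]1[C:5](=O)OC`, has hydrogen and the ester group on C2.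

B: And the other route?

A: That is the shift to the remote carbon, drawn as `CCC[C:1]1=[CH:2][C@@:9](C)([C:5](=O)OC)[CH:4]=[CH:8]1>>CCC[C:1]1=[CH:8][C@H:4]([C:5](=O)OC)[C:9](C)=[CH:2]1`. Here too C5-C9 breaks, but C5-C4 forms. C9-C2 and C8-C1 each rise to a double bond, while C4-C8 and C1-C2 each drop to a single bond. Its product, `CCC[C:1]1=[CH:8][C@H:4]([C:5](=O)OC)[C:9](C)=[CH:2]1`, carries hydrogen and the ester group on C4.

B: So the same bond breaks on both routes, and they differ in the carbon that receives C5. What stands next to each receiving carbon?

A: C2 is bonded to C1, which bears the propyl chain. C4 is bonded to C8, which bears hydrogen and no substituent. C9, with its methyl group, is bonded to both.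

B: What did the structures suggest before any calculation?

A: The forecaster reasoned that both paths were the same class of shift. It thought that the propyl chain would act nearly alike in both directions. The forecaster expected that the ester group would pass close to the propyl chain on its way to C2. A descent onto C4 should avoid that contact. The forecaster expected that the shift to the remote carbon would have the lower barrier.

B: And the barriers?

A: Energies are given in electronic energy at ωB97M-V/def2-TZVP//B3LYP-D3(BJ)/def2-SVP in the gas phase, unless something else is named, and a barrier is counted from the reactant at its lowest located minimum. The blind forecast that the shift to the remote carbon path would have the lower barrier does not hold: the barrier in electronic energy above the reactant at its lowest located minimum at ωB97M-V/def2-TZVP//B3LYP-D3(BJ)/def2-SVP in the gas phase on the shift to the remote carbon path, 30.5 kcal/mol, and that on the shift towards the group path, 30.6 kcal/mol, are about the same.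

B: How far apart do the two come out?

A: The barrier in electronic energy above the reactant at its lowest located minimum at ωB97M-V/def2-TZVP//B3LYP-D3(BJ)/def2-SVP in the gas phase of the shift towards the group path and that of the shift to the remote carbon path lie 0.1 kcal/mol apart, which counts as about the same. The shift to the remote carbon path and the shift towards the group path lie too close to name a winner.

B: What do the two transition states look like?

A: By bond order is meant the Wiberg bond order in the IAO basis, at B3LYP-D3(BJ)/def2-SVP. Start with the new bond to C2: C5-C2 has made 48% of its change in bond order at the transition state of the shift towards the group path. C5-C9 and C5-C2 are about equally far along at the transition state of the shift towards the group path.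

B: And the new bond to C4?

A: C5-C4 has made 46% of its change in bond order at the transition state of the shift to the remote carbon path.

B: Where do the transition states stand along their paths, and how do the two compare?

A: The transition state is central in both paths. The two paths are about the same in the mean share of their change in bond order that the two forming and breaking bonds have made, the share of its change in bond order that C5-C9 has made and the synchronicity, all at the transition state.

B: The two products differ in where their double bonds stand. Both have C1-C8 as a double bond, one with C9-C4 beside it and the other with C9-C2. What separates them in energy?

A: The reaction energy in electronic energy between the separate, relaxed molecules of the two sides at ωB97M-V/def2-TZVP//B3LYP-D3(BJ)/def2-SVP in the gas phase on the shift to the remote carbon path, -2.8 kcal/mol, and that on the shift towards the group path, -3.3 kcal/mol, are about the same.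

B: And the barriers at the level of the geometries?

A: The barrier in electronic energy above the reactant at its lowest located minimum at B3LYP-D3(BJ)/def2-SVP in the gas phase on the shift to the remote carbon path, 27.1 kcal/mol, and that on the shift towards the group path, 27.1 kcal/mol, are about the same.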